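The alkyne `[CH:1]#[C:5]C(C)(C)Br` has a terminal carbon, C1, that bears one hydrogen. Its neighbour C5 bears no hydrogen and is joined to a carbon that carries two methyl groups and a bromine. The partner `[BH:4]1OCCO1` is a five-membered ring of one boron, two oxygens and two carbons. Within it, B4 is bonded to both ring oxygens and to H4. The step as drawn is `CC(C)(Br)[C:5]#[CH:1].C1CO[BH:4]O1>>CC(C)(Br)/[CH:5]=[CH:1]/[B:4]1OCCO1`. The step drawn here, read from left to right, is a hydroboration of an alkyne by a free monomeric borane, boron and hydrogen adding to one side over four centres.

Reading the two sides against each other gives the changes. C1-B4 forms and C5-H4 forms, while B4-H4 breaks. C1-C5 is drawn triple on the left and double on the right. B4 therefore ends on the terminal carbon, bonded to C1 and the two ring oxygens, and so it has three bonds on both sides of the drawing. H4 ends on C5, and each of the two carbons of the double bond then bears one hydrogen. The carbon with the bromine and the two methyl groups is drawn alike on both sides, and the ring around B4 stays closed. The drawing places the boron ring and that carbon on opposite sides of the double bond. The four atoms concerned are C1, C5, B4 and H4.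

The setting, unless another is named: electronic energy, B3LYP-D3(BJ)/def2-SVP, the gas phase, with a barrier measured from the complex of the two partners. The bond orders are of Wiberg's kind, in the IAO basis. The path runs in one stage. Following the path from the reactant end, the bond to look at is C1-B4. At 24% of the stretch of the path in which the bonds change, the electronic energy at B3LYP-D3(BJ)/def2-SVP in the gas phase is 29.1 kcal/mol above the complex of the two partners, with C1-B4 at 2.04 Å (bond order 0.28), C5-H4 at 2.16 Å (0.01), B4-H4 at 1.21 Å (0.88). Where does the transition state lie? 42% of the stretch of the path in which the bonds change lies before the transition state. How far have the three forming and breaking bonds come there? At the transition state the three forming and breaking bonds stand, on average, at 33% of their change in bond order; under 40% counts as early and over 60% as late, so it is early; the per cent of the stretch measures something else, the place on the way. Which of the two new bonds has come further there? C1-B4 is further along than C5-H4 at the transition state. How high is the barrier? The climb comes out as a barrier that comes to 37.4 kcal/mol above the complex of the two partners, in electronic energy at B3LYP-D3(BJ)/def2-SVP in the gas phase. Beside it stands a barrier that comes to 36.4 kcal/mol above the complex of the two partners, in electronic energy at ωB97M-V/def2-TZVP//B3LYP-D3(BJ)/def2-SVP in the gas phase.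

Then the bonds to look at are C5-H4 and B4-H4. At 98% of the stretch of the path in which the bonds change, the electronic energy at B3LYP-D3(BJ)/def2-SVP in the gas phase is 14.5 kcal/mol below the complex of the two partners, with C1-B4 at 1.54 Å (bond order 0.95), C5-H4 at 1.11 Å (0.87), B4-H4 at 1.97 Å (0.04). The path goes on beyond the point at 98% of that stretch: the energy there is still 33.0 kcal/mol above the minimum at the product end of the path. The step has a reaction energy of -47.5 kcal/mol between the minima at the two ends of the path, in electronic energy at B3LYP-D3(BJ)/def2-SVP in the gas phase.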